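Which bonds have to be made and broken in `C=C/[CH:9]=[N+:8](/C)[O-:6].c1coc(C[C:4]#[CH:3])n1>>C=C[C@H:9]1[N:8](C)[O:6][C:4](Cc2ncco2)=[CH:3]1`? You have to make two new bonds, C9-C3 and O6-C4. Nothing on the drawing breaks outright: C9-N8 drops to a single bond, and C3-C4, a triple bond on the left, is a double bond on the right.

The step drawn here, read from left to right, is a 1,3-dipolar cycloaddition of a nitrone to an alkyne.

Now read the partners. On the left, N8 carries the positive charge and a methyl group, O6 carries the negative charge, and C9 holds a vinyl group. In the other molecule, C3 is the alkyne end with its hydrogen, and C4 carries the methylene group that bears the oxazole ring. O6 and C9 each find a carbon of that triple bond, so the product holds a new five-membered ring: C9, N8, O6, C4, C3. At the saddle point the reacting atoms form a ring of five atoms.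

That saddle point and the minima on both sides were optimised at B3LYP-D3(BJ)/def2-SVP, and every other level here is a single point on those geometries. How high is the barrier, and how far does the number differ from level to level?

The setting, unless another is named: electronic energy, B3LYP-D3(BJ)/def2-SVP, the gas phase, with a barrier measured from the separated molecules.

Begin with the geometry's own level: what does its dispersion term do? At B3LYP-D3(BJ)/def2-SVP, in electronic energy, the D3(BJ) dispersion term lowers the barrier, counted from the separated molecules, by 7.1 kcal/mol. Now change to M06-2X/6-31G(d). What happens to the barrier? Set against B3LYP-D3(BJ)/def2-SVP, M06-2X/6-31G(d)//B3LYP-D3(BJ)/def2-SVP moves the barrier, counted from the separated molecules, by 0.8 kcal/mol: the two values count as about the same; both barriers are in electronic energy in the gas phase. Next you try ωB97X-D/def2-SVP. Set against B3LYP-D3(BJ)/def2-SVP, ωB97X-D/def2-SVP//B3LYP-D3(BJ)/def2-SVP raises the barrier, counted from the separated molecules, by 2.2 kcal/mol; both barriers are in electronic energy in the gas phase. The remaining single point is ωB97X-D/6-311+G(d,p). Set against B3LYP-D3(BJ)/def2-SVP, ωB97X-D/6-311+G(d,p)//B3LYP-D3(BJ)/def2-SVP raises the barrier, counted from the separated molecules, by 5.2 kcal/mol; both barriers are in electronic energy in the gas phase.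

And the barriers themselves, in that order? The calculation starts from a 9.5 kcal/mol barrier at B3LYP-D3(BJ)/def2-SVP in the gas phase, in electronic energy, above the separated molecules. Beside it stands a 16.6 kcal/mol barrier at B3LYP/def2-SVP//B3LYP-D3(BJ)/def2-SVP in the gas phase, in electronic energy, above the separated molecules. Then you have a 10.3 kcal/mol barrier at M06-2X/6-31G(d)//B3LYP-D3(BJ)/def2-SVP in the gas phase, in electronic energy, above the separated molecules. The next entry is an 11.7 kcal/mol barrier at ωB97X-D/def2-SVP//B3LYP-D3(BJ)/def2-SVP in the gas phase, in electronic energy, above the separated molecules. The series closes with a 14.7 kcal/mol barrier at ωB97X-D/6-311+G(d,p)//B3LYP-D3(BJ)/def2-SVP in the gas phase, in electronic energy, above the separated molecules.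

What about the two ends of the step, reactants and product? Take the levels in the order you have just used. You begin with a reaction energy of -45.0 kcal/mol at B3LYP-D3(BJ)/def2-SVP in the gas phase, in electronic energy, between the separate, relaxed molecules of the two sides. Then you meet a reaction energy of -38.9 kcal/mol at B3LYP/def2-SVP//B3LYP-D3(BJ)/def2-SVP in the gas phase, in electronic energy, between the separate, relaxed molecules of the two sides. The calculation continues with a reaction energy of -51.5 kcal/mol at M06-2X/6-31G(d)//B3LYP-D3(BJ)/def2-SVP in the gas phase, in electronic energy, between the separate, relaxed molecules of the two sides. After that stands a reaction energy of -51.4 kcal/mol at ωB97X-D/def2-SVP//B3LYP-D3(BJ)/def2-SVP in the gas phase, in electronic energy, between the separate, relaxed molecules of the two sides. You finish on a reaction energy of -45.3 kcal/mol at ωB97X-D/6-311+G(d,p)//B3LYP-D3(BJ)/def2-SVP in the gas phase, in electronic energy, between the separate, relaxed molecules of the two sides.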